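`CC[C:4](C)=[C:5]=O.C1C[CH:7]=[CH:6]1>>CC[C@:4]1(C)[C:5](=O)[C@@H:6]2CC[C@H:7]12`

`C[C:4](C)=[C:5]=O.C1C[CH:7]=[CH:6]1>>C[C:4]1(C)[C:5](=O)[C@H:6]2CC[C@@H:7]12`

One class holds both reactions shown: taken from left to right as drawn, either one is a [2+2] cycloaddition of a ketene with an alkene to a cyclobutanone.

Both reactions share the cyclobutene partner, with its double bond between C6 and C7, and a ketene unit in which C4 is doubly bonded to C5, C5 is doubly bonded to oxygen, and C4 bears a methyl group. Each left-hand side holds these two separate molecules. The right-hand side of each reaction is one molecule, a cyclobutanone with a second four-membered ring fused to it. Two bonds form, C4-C7 and C5-C6, and they close the ring of C4, C5, C6 and C7, with C5 as its carbonyl carbon. C4-C5 drops to a single bond. C6-C7 drops to a single bond as well. The ethyl member has an ethyl group on C4 where the methyl member has a second methyl group. This is the one group changed between the members. It sits directly on C4, an atom whose bonds change, on both sides of the reaction: on the left-hand side at the ketene carbon bonded to C5, on the right-hand side at the ring carbon bonded to C5 and C7. In the ethyl member's product C4 is a stereocentre, drawn with a defined configuration; in the methyl member's product it carries two methyl groups and is none.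

The four numbers rest on the structures optimised at B3LYP-D3(BJ)/def2-SVP, on which the harmonic frequencies are computed at the same level; right-hand side less left-hand side, taken between the separate, relaxed molecules of the two sides: that is either member's reaction energy; reaction energies are ranked with their signs, the more negative being the lower, and not ranked at 1.0 kcal/mol or less apart; the four reaction energies are computed at B3LYP-D3(BJ)/def2-SVP for the gas phase; in the free energies the temperature is 298.15 K and each molecule is an ideal gas at 1 atm; both reactions join two molecules into one; the entropy lost with the free motion of two molecules enters only the free energy, with a plus sign.

The reaction energies in electronic energy are -33.2 kcal/mol (the ethyl member) and -33.2 kcal/mol (the methyl member): to the tenth the two values agree, too close to call.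

The ethyl member's reaction energy in free energy amounts to -15.8 kcal/mol, the methyl member's to -16.9 kcal/mol; the two differ by 1.1 kcal/mol, with the methyl member the lower.

Subtracting the ethyl member's reaction energy from the methyl member's gives the energy of a formal exchange: the methyl member's reaction forwards, the ethyl member's backwards.

On going from electronic energy to free energy the reaction energy of the ethyl member shifts by +17.4 kcal/mol, the one of the methyl member by +16.3 kcal/mol; that takes the difference from 0.0 kcal/mol to -1.1 kcal/mol: a change of 1.1 kcal/mol.

For 45 pairs from 58 reactions of the class, one reaction energy shifts by 17.1 kcal/mol and a pair's difference by 0.4 kcal/mol (median sizes); in eight pairs out of ten the difference changes by 0.6 kcal/mol at most; a lower member can be named in electronic energy in 39 pairs: in free energy the same member is lower in 38, the other in none, and the call is too close in 1; this pair was itself counted.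

On a further pair from this class, take the difference as it stands in electronic energy and use that value in free energy: eight pairs out of ten stay within 0.6 kcal/mol; the lower member stays the lower in 38 of 39 pairs that can be ranked; the 0.4 kcal/mol of a difference compares with 17.1 kcal/mol for a reaction energy on its own: at least double; what is measured is the change of the kind of energy, not the error of the harmonic treatment.

Carried over unchanged, this pair's difference would be off by 1.1 kcal/mol, outside the 0.6 kcal/mol allowed; no ranking can be given in electronic energy; in free energy the methyl member is the lower.

How often such an estimate holds was counted on some computed cases of the class; for further cases it may hold less often.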